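Question: how high is the barrier when `[CH2-:3]/[N+:4](C)=[CH:8]\C#N` adds to `[CH:9]#[C:2][Si](C)(C)C` to give `CN1CC([Si](C)(C)C)=C[C@H]1C#N`, and what does the transition state look like?

The forecaster could see the drawn structures, the list of bonds that change, the level and the medium; it could see no energy, no length and no bond order from the calculation. The drawings say this much. Partner A is `[CH2-:3]/[N+:4](C)=[CH:8]\C#N`, which bears C3, N4 and C8, and partner B is `[CH:9]#[C:2][Si](C)(C)C`, which bears C2 and C9. In partner A the nitrogen N4 carries a formal positive charge and a methyl group, the methylene carbon C3 carries the formal negative charge, and C8 bears the cyano group. In partner B the carbon C2 bears the trimethylsilyl group and C9 bears a hydrogen. C8-C9 forms and C3-C2 forms, so a five-membered ring closes, with the silyl group on the ring double bond and the cyano group on a saturated carbon next to nitrogen.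

From these structures the forecaster reasoned that the cyano group would stabilise partner A and so make the climb greater than for an ylide lacking such a group. It thought that the silyl group should perturb the triple bond only weakly, so that the orbital match would be moderate. A barrier that is real but not forbidding was therefore expected above the complex. On the geometry, the forecaster argued that the unsubstituted carbon C3 should be the more nucleophilic end of partner A. It reasoned that conjugation with the cyano group would delay the change at C8. The contact from C3 to C2 was therefore expected to be the shorter of the two at the saddle point, and the contact from C8 to C9 was expected to be the longer. The forecaster mistakenly assumed that a triple bond would need less distortion to react (an unstrained alkyne generally needs about as much as an alkene, or more), and it concluded that the transition state should lie early.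

Now the geometry of the optimised saddle point. On the cyano side it has C8-C9 measuring 2.40 Å at the transition state. The forecast of 2.52 Å for C8-C9 is 0.12 Å longer than the calculated value and counts as a hit. On the silyl side the same structure has C3-C2 measuring 2.41 Å. For this second contact, the forecast of 2.22 Å for C3-C2 is 0.19 Å shorter than the calculated value. The contacts are almost equal in length, so the guess that C3-C2 would be the shorter does not hold.

How far have the bonds come at that point? As a convention, the bond orders are of Wiberg's kind, in the IAO basis and the charges are IAO charges, at B3LYP-D3(BJ)/def2-SVP. By this count C8-C9 has made 23% of its change in bond order at the transition state, and C3-C2 has made 24% of its change in bond order. The triple bond of partner B keeps a C9-C2 bond order of 2.60, and partner A keeps a C3-N4 bond order of 1.39. On the position along the path, the blind forecast that the transition state would be early holds: the saddle point is early.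

The energy remains. For all energies, what follows is electronic energy at ωB97M-V/def2-TZVP on geometries from B3LYP-D3(BJ)/def2-SVP in the gas phase wherever nothing else is named, with each barrier counted from the complex of the two partners. At the far end of the path the ring closure comes with a reaction energy of -63.8 kcal/mol in electronic energy between the minima at the two ends of the path at ωB97M-V/def2-TZVP//B3LYP-D3(BJ)/def2-SVP in the gas phase. The climb to the saddle point comes out as a 6.8 kcal/mol barrier in electronic energy above the complex of the two partners at ωB97M-V/def2-TZVP//B3LYP-D3(BJ)/def2-SVP in the gas phase. Against this figure, the blind forecast of 12.0 kcal/mol for the barrier in electronic energy above the complex of the two partners at ωB97M-V/def2-TZVP//B3LYP-D3(BJ)/def2-SVP in the gas phase lies 5.2 kcal/mol over the calculated value.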